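`CCC[C:3]([C:2](C)=[CH2:9])=[N+:1]=[N-:7]`

C3 carries a propyl chain, the diazo unit and C2, and C2 bears a methyl group and a double bond to the methylene end C9: `CCC[C:3]([C:2](C)=[CH2:9])=[N+:1]=[N-:7]>>CCC[C:3]1=[C:2](C)[CH2:9][N:7]=[N:1]1`. The step drawn here, read from left to right, is a 1,5-electrocyclisation of a vinyldiazo compound to a 3H-pyrazole. On the left stands an open-chain molecule in which the diazo unit joins C3 to N1 and N1 to N7, with a formal positive charge on the inner nitrogen N1 and a formal negative charge on the terminal nitrogen N7. The alkene between C2 and C9 is attached directly to C3. On the right stands a neutral molecule with a five-membered ring that holds two adjacent nitrogen atoms. The new bond is C9-N7, which joins the methylene end of the alkene to the terminal nitrogen and closes the ring. No pair of atoms bonded on the left stands apart on the right. C9-C2 drops to a single bond, and C2-C3 rises to a double bond. The carbon-nitrogen bond of the diazo unit, drawn double on the left, is drawn single on the right. One set of geometries, optimised at B3LYP-D3(BJ)/def2-SVP, serves both levels; each reaction energy is taken between the reactant and the product, each at its lowest located minimum; the comparison is of electronic energies in the gas phase. For this step the calculation gives a reaction energy of -9.6 kcal/mol at B3LYP-D3(BJ)/def2-SVP and of -16.5 kcal/mol at ωB97M-V/def2-TZVP; that is a shift of -6.9 kcal/mol. Within the class, over 97 counted steps, the same change of level shifts the reaction energy by -6.7 kcal/mol in the median, by -7.8 kcal/mol to -5.7 kcal/mol in eight of ten; among those counted, this step lies inside that span. With a further step of this class in hand, its reaction energy at B3LYP-D3(BJ)/def2-SVP less 6.7 kcal/mol stands for the one at ωB97M-V/def2-TZVP, with a margin of 1.1 kcal/mol (how far that span reaches from its median); that margin is on the change of level alone. On this step: -9.6 kcal/mol less 6.7 kcal/mol gives -16.3 kcal/mol; the value computed at ωB97M-V/def2-TZVP is -16.5 kcal/mol, 0.2 kcal/mol away, inside the margin.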